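`N#Cc1ccc([N:2]=[N+:6]=[N-:4])cc1.C1C[CH:5]=[CH:1]O1`

What does exchanging the 4-cyanophenyl group on N2 of an aryl azide for a pentafluorophenyl group do to the barrier and the transition state of its cycloaddition to a cyclic enol ether? The single change is the aryl group on N2: the one azide is `N#Cc1ccc(N=[N+]=[N-])cc1`, the other `[N-]=[N+]=Nc1c(F)c(F)c(F)c(F)c1F`, and both meet the same partner, the five-membered ring `C1=COCC1`. For the pentafluorophenyl member the reaction is drawn as `Fc1c(F)c(F)c([N:2]=[N+:6]=[N-:4])c(F)c1F.C1C[CH:5]=[CH:1]O1>>Fc1c(F)c(F)c([N:2]2[N:6]=[N:4][C@H:5]3CCO[C@@H:1]23)c(F)c1F`. Two bonds form, N2-C1 and N4-C5, and they close a new ring of five atoms: N2, N6, N4, C5 and C1. C1-C5 drops to a single bond, and N2-N6 drops to a single bond. The varied group stands directly on N2, an atom that gains a bond, while N4, the other atom that gains one, lies two bonds away across N6.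

Three questions are open. How high is the barrier for each member? How long are N2-C1 and N4-C5 at each transition state, and which has come further? Where does the step end?

What follows is electronic energy at ωB97M-V/def2-TZVP on geometries from B3LYP-D3(BJ)/def2-SVP in the gas phase, with each barrier counted from the separated molecules, wherever nothing else is named. On the barrier itself, from the 4-cyanophenyl member to the pentafluorophenyl member the barrier in electronic energy above the separated molecules at ωB97M-V/def2-TZVP//B3LYP-D3(BJ)/def2-SVP in the gas phase goes down by 1.9 kcal/mol, from 14.9 kcal/mol to 13.0 kcal/mol.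

By bond order is meant the Wiberg bond order in the IAO basis, by charge the IAO charge, at B3LYP-D3(BJ)/def2-SVP. The bond to inspect is N2-C1, at the atom that carries the group, and beside it stands N4-C5. In the optimised geometry, N2-C1 at the transition state of the 4-cyanophenyl member, 2.38 Å, is longer than N4-C5, 2.07 Å. With the other aryl group, N2-C1 at the transition state of the pentafluorophenyl member, 2.36 Å, is longer than N4-C5, 2.10 Å. Which of the two new bonds has come further in each member? At the transition state of the 4-cyanophenyl member, N4-C5 is further along than N2-C1, and at the transition state of the pentafluorophenyl member, N2-C1 is less advanced than N4-C5. Side by side, the two members are about the same in the N2-C1 distance, the N4-C5 distance, the charge on N2, the charge on N4, the charge on C1 and the charge on C5, all at the transition state. Along the path, the transition state is early in both members.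

The step ends in the fused ring system `Fc1c(F)c(F)c(N2N=N[C@H]3CCO[C@H]32)c(F)c1F` or its 4-cyanophenyl counterpart `N#Cc1ccc(N2N=N[C@H]3CCO[C@H]32)cc1`. On that end point, the reaction energy in electronic energy between the separate, relaxed molecules of the two sides at ωB97M-V/def2-TZVP//B3LYP-D3(BJ)/def2-SVP in the gas phase for the 4-cyanophenyl member, -38.3 kcal/mol, and that for the pentafluorophenyl member, -38.2 kcal/mol, are about the same. Finally, on the pair of barriers, the barrier in electronic energy above the separated molecules at B3LYP-D3(BJ)/def2-SVP in the gas phase for the pentafluorophenyl member, 6.1 kcal/mol, is lower than that for the 4-cyanophenyl member, 7.7 kcal/mol.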